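The formyl member: `C[C:3]1=[C:7](C=O)[C@H:2]2CC[C@@H:6]1[C:1]2=[O:8]>>C[C:3]1=[CH:6]CC[CH:2]=[C:7]1C=O.[C-:1]#[O+:8]`

The phenyl member: `C[C:3]1=[C:7](c2ccccc2)[C@@H:2]2CC[C@H:6]1[C:1]2=[O:8]>>C[C:3]1=[CH:6]CC[CH:2]=[C:7]1c1ccccc1.[C-:1]#[O+:8]`

One class holds both reactions shown: taken from left to right as drawn, either one is a cheletropic loss of carbon monoxide from a cyclic ketone to a diene.

Same in both: the labelled atoms, the bonds that change, and one product, carbon monoxide. Left-hand side, one molecule, a bicyclic ketone. Its carbonyl carbon C1, carrying O8, is a one-atom bridge between C2 and C6. C2 and C6 are also linked by a chain of two methylene groups and by the unit C7-C3, drawn double, with a methyl group on C3. Right-hand side, two molecules. One is carbon monoxide, just C1 and O8, drawn with a triple bond, a formal negative charge on carbon and a formal positive charge on oxygen. The other is the diene, a six-membered ring.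

Note the bond changes once, for both. C2-C1 breaks and C6-C1 breaks. C7-C3 drops to a single bond. C2-C7 rises to a double bond, and C3-C6 rises to a double bond. C1-O8 is double on the left and triple on the right.

The one changed group is on C7: a formyl group in the formyl member, a phenyl group in the phenyl member. That puts it directly on an atom whose bonds change, on both sides. On the left-hand side, C7 is bonded to C2, a bridgehead of the C1 bridge, and double-bonded to C3. On the right-hand side, C7 is double-bonded to C2 and single-bonded to C3.

One definition serves both members: right-hand side less left-hand side, taken between the separate, relaxed molecules of the two sides; neither the kind of energy nor the level changes: each number is an electronic reaction energy at B3LYP-D3(BJ)/def2-SVP; a difference of 1.0 kcal/mol or less is too close to call; above that, the lower reaction energy is the more negative or less positive one; the same structures, those optimised in the gas phase, are used in both media.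

In the gas phase the formyl member shows a reaction energy of 12.1 kcal/mol, the phenyl member one of 14.2 kcal/mol; the formyl member's reaction energy is the lower of the two, by 2.1 kcal/mol.

The formyl member's reaction energy in a conductor-like polarizable continuum model of acetonitrile amounts to 15.0 kcal/mol, the phenyl member's to 16.6 kcal/mol: a difference of 1.6 kcal/mol, and the formyl member lies lower.

Run the phenyl member's reaction forwards and the formyl member's backwards, on paper: the energy of that exchange is the phenyl member's reaction energy less the formyl member's.

On going from the gas phase to the conductor-like model of acetonitrile the reaction energy of the formyl member shifts by +2.9 kcal/mol, the one of the phenyl member by +2.4 kcal/mol; the difference between the two changes by 0.5 kcal/mol, from +2.1 kcal/mol to +1.6 kcal/mol.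

From 264 reactions of this class 320 pairs were formed and counted: this change of medium shifts a reaction energy by 2.3 kcal/mol and the difference within a pair by 0.4 kcal/mol, median sizes; in eight pairs out of ten the difference changes by at most 0.9 kcal/mol; ranking is possible in the gas phase for 192 pairs: in the conductor-like model of acetonitrile the ranking comes out the same in 175, opposite in none, too close to call in 17; this pair is part of that count.

For a pair of the class that was not counted, estimate the difference in the conductor-like model of acetonitrile by the one in the gas phase; eight times out of ten the two lie within 0.9 kcal/mol; the lower member stays the lower in 175 of 192 pairs that can be ranked; for a single reaction energy the median shift is 2.3 kcal/mol, two times the difference's 0.4 kcal/mol or more; what is measured is the change of medium, not the error of the continuum model.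

Carried over unchanged, this pair's difference would be off by 0.5 kcal/mol, within the 0.9 kcal/mol allowed; the ranking is the same both times: the formyl member lies lower in the gas phase and in the conductor-like model of acetonitrile.

How often such an estimate holds was counted on some computed cases of the class; for further cases it may hold less often.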